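What sits on the reacting atoms? In `O=[C:8]=[C:1](Cl)Cl` the central carbon C8 carries the oxygen of the ketene and is double-bonded to C1, and C1 bears two chlorines. In `COC([CH:6]=[O:5])OC` the aldehyde carbon C6 carries one hydrogen and is double-bonded to O5, and its other neighbour is a carbon with two methoxy groups. The product `COC(OC)[C@H:6]1[O:5][C:8](=O)[C:1]1(Cl)Cl` is drawn with a four-membered ring. That ring runs through C6, C1, C8 and O5, with the carbonyl oxygen still on C8, both chlorines still on C1 and the methoxy-bearing carbon still on C6. Two bonds form, C1-C6 and C8-O5. C1-C8 drops to a single bond, and so does C6-O5.

The drawing stops there. It gives no sequence, no height and no shape of the path, and each of these has to be asked for separately.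

From these structures the forecaster reasoned that C8 should be a powerful electrophilic centre and O5 the nucleophilic end of the aldehyde. It thought the two chlorines on C1 would make the cumulene still more electrophilic. The forecaster expected C8-O5 to form first. The forecaster concluded that the path would run in two stages, with C1 swinging onto C6 to close the ring once the other bond was substantially made. It judged that the transition state would be early, since both contacts should still be long there. The forecaster inferred the height of the barrier from the activated ketene and the accessible aldehyde.

Those are claims, and claims need measuring. Before any number can carry meaning, its terms must be fixed. The level is B3LYP-D3(BJ)/def2-SVP in the gas phase and the energies are given in electronic energy, unless something else is named; a barrier is counted from the complex of the two partners. By bond order is meant the Wiberg bond order in the IAO basis, by charge the IAO charge.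

Which distances does the reactant end of the path offer for the two new contacts? 1% into the stretch of the path in which the bonds change, the electronic energy at B3LYP-D3(BJ)/def2-SVP in the gas phase stands at 8.4 kcal/mol above the complex of the two partners; C1-C6 is 3.01 Å long (bond order 0.01), C8-O5 is 2.22 Å long (0.11).

The next thing a sceptic wants to locate is the top of the climb. Where does the transition state lie? The transition state comes at 33% of the stretch of the path in which the bonds change. The two contacts at that saddle point are what to inspect now. 33% into the stretch of the path in which the bonds change, the electronic energy at B3LYP-D3(BJ)/def2-SVP in the gas phase stands at 19.1 kcal/mol above the complex of the two partners; C1-C6 is 2.64 Å long (bond order 0.23), C8-O5 is 1.57 Å long (0.64). Which of the two new bonds stands further on at this point? At the transition state, C8-O5 is further along than C1-C6.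

How high is that saddle when it is counted as a barrier? The calculation arrives at a barrier in electronic energy above the complex of the two partners at B3LYP-D3(BJ)/def2-SVP in the gas phase that comes to 19.1 kcal/mol. Beside it stands a barrier in electronic energy above the complex of the two partners at ωB97M-V/def2-TZVP//B3LYP-D3(BJ)/def2-SVP in the gas phase that comes to 22.9 kcal/mol. On the height of the climb, the blind forecast of 12.0 kcal/mol for the barrier in electronic energy above the complex of the two partners at B3LYP-D3(BJ)/def2-SVP in the gas phase lies 7.1 kcal/mol under the calculated value. As to where the saddle sits, the blind forecast that the transition state would be early does not hold: judged by how far the bond changes have come, the transition state is central.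

What do the contacts look like at the product end of the stretch? 99% into the stretch of the path in which the bonds change, the electronic energy at B3LYP-D3(BJ)/def2-SVP in the gas phase stands at 8.5 kcal/mol below the complex of the two partners; C1-C6 is 1.70 Å long (bond order 0.89), C8-O5 is 1.36 Å long (1.01).

A single point cannot settle the sequence, so the whole stretch has to be consulted. At what place does each new bond reach its midpoint? C8-O5 is half changed at 29% of the stretch of the path in which the bonds change. C1-C6 is half changed at 58% of that stretch. Concerning the sequence, the blind forecast that C8-O5 would change before C1-C6 along the path holds: along the path C1-C6 lags behind C8-O5.

One question remains: how many stages does the path run in? The forecast that the path would run in two stages does not hold: along the path the bonds change in one stage.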